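`[CH:3]#[CH:8].FC(F)(F)c1ccc([S:5][OH:6])cc1>>FC(F)(F)c1ccc([S@@:5]([CH:8]=[CH2:3])=[O:6])cc1`

`[CH:3]#[CH:8].C1CC([S:5][OH:6])C1>>C1CC([S@:5]([CH:8]=[CH2:3])=[O:6])C1`

As drawn, from left to right, either reaction is a syn addition of a sulfenic acid to an alkyne over five centres, giving the vinyl sulfoxide.

The single change between the two structures is the group on S5: a 4-(trifluoromethyl)phenyl group in the 4-(trifluoromethyl)phenyl member and a cyclobutyl group in the cyclobutyl member. The cyclobutyl group is a saturated ring of four carbon atoms. In the aryl group, the trifluoromethyl substituent stands para to the ring carbon that carries the sulfur. Each reaction starts from two molecules: acetylene, the same in both members, with its triple bond between C3 and C8, and a sulfenic acid, in which S5 is bonded to O6 and O6 to H6. In both reactions, C3-H6 forms, C8-S5 forms and O6-H6 breaks. C3-C8 drops to a double bond. The varied group sits directly on S5, an atom that gains a bond, and none of the bonds within that group form or break. The products are vinyl sulfoxides. In each, S5 carries the varied group, O6 and the vinyl group, which is attached through C8 and ends at C3, the carbon that now holds H6. The sulfur-oxygen bond is drawn double in both products.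

The numbers compared are electronic energies at B3LYP-D3(BJ)/def2-SVP; a barrier means, for both members, the height above the separated molecules; two barriers that lie 1.0 kcal/mol or less apart count as too close to call; no structure is optimised anew in the solvent model: the geometries are the gas-phase ones.

In the gas phase, the 4-(trifluoromethyl)phenyl member has a barrier of 8.5 kcal/mol and the cyclobutyl member one of 7.5 kcal/mol: 1.0 kcal/mol apart, and so too close to call.

In a conductor-like polarizable continuum model of toluene the calculation gives 10.6 kcal/mol for the 4-(trifluoromethyl)phenyl member and 9.4 kcal/mol for the cyclobutyl member: the two lie 1.2 kcal/mol apart, and the cyclobutyl member has the lower barrier.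

The change from the gas phase to the conductor-like model of toluene moves the 4-(trifluoromethyl)phenyl member's barrier by +2.1 kcal/mol and the cyclobutyl member's by +1.9 kcal/mol: the gap (the cyclobutyl member's barrier less the 4-(trifluoromethyl)phenyl member's) goes from -1.0 kcal/mol to -1.2 kcal/mol and so moves by 0.2 kcal/mol.

Among 212 counted pairs that 169 reactions of the class form, barriers move by 1.7 kcal/mol in the median, gaps by 0.2 kcal/mol, each taken without its sign; in eight of ten pairs the gap moves by 0.4 kcal/mol at most; of the 99 pairs whose gap is called in the gas phase, the order in the conductor-like model of toluene is the same in 94, the reverse in none and too close to call in 5; this pair is among those counted.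

Turning to a further pair of the class, take the gap in the gas phase as the estimate of the gap in the conductor-like model of toluene, usually to within 0.4 kcal/mol; against a gap's 0.2 kcal/mol, a barrier's own median move is 1.7 kcal/mol: twice as much or more; none of these numbers says how accurate the continuum model is.

For this pair the gap's move is 0.2 kcal/mol: within the 0.4 kcal/mol that covers eight cases of ten; and an order that cannot be called in the gas phase is called in the conductor-like model of toluene: the lower barrier is the cyclobutyl member's.

How often such an estimate holds was counted on some computed cases of the class; for further cases it may hold less often.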